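What sits on the reacting atoms? In the reactant `CC(N)(C[CH2:4][NH:7]O)[C:9](O)=[O:2]`, C9 is the carbon of a carboxylic acid group: it carries a hydroxyl group, the doubly bonded oxygen O2, and a quaternary carbon that bears a methyl and an amino group. N7 is a hydroxylamine nitrogen, bonded to one hydrogen, one hydroxyl group and the methylene carbon C4. A further methylene group ties C4 to the quaternary carbon.

Which bonds have to change to give `CC1(N)C[CH2:4][O:2][C:9]1(O)[NH:7]O`? N7-C9 forms and C4-O2 forms, while C4-N7 breaks. The double bond drawn between C9 and O2 is drawn single in the product. The new bond from O2 to the methylene carbon closes a five-membered ring with one oxygen in it, and the hydroxylamine group now stands on the former acid carbon. The four reacting atoms make a ring of four at the transition state.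

What would one expect from the drawings alone? The forecaster reasoned that a four-centre exchange should be poorly aligned, so the barrier would be high. It reasoned that the nitrogen lone pair would have to attack the acid carbon while the same nitrogen is pulled off the methylene carbon, and that the oxygen would reach the methylene carbon at an angle unsuited to a displacement. The forecaster judged the nitrogen a reasonable nucleophile and an acceptable leaving group, and it thought that a plain methylene carbon would offer no help to a developing positive charge. The forecaster pictured the breaking bond as stretched, with the nitrogen anchored close to the acid carbon but its new bond only partly made. Breaking was therefore expected to run ahead of forming.

How long are the three bonds at the saddle point? The calculation places N7-C9 at 1.51 Å and C4-O2 at 2.27 Å and C4-N7 at 2.27 Å at the transition state. On the forming bond to nitrogen: the forecast of 1.95 Å for N7-C9 is 0.44 Å longer than the calculated value. On the breaking bond: the forecast of 2.10 Å for C4-N7 is 0.17 Å shorter than the calculated value.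

How far has each bond come? For what follows, charges are IAO charges and bond orders are Wiberg bond orders in the IAO basis, at B3LYP-D3(BJ)/def2-SVP on the data set's geometries. The calculation gives a bond order of 0.86 for N7-C9 at the transition state and a bond order of 0.34 for C4-N7. As shares of the whole change, N7-C9 has made 81% of its change in bond order, and C4-N7 has made 66% of its change in bond order. On these two bonds: the blind forecast that C4-N7 would be further along than N7-C9 at the transition state has the numbers leaning against it: they put N7-C9 ahead, though not by enough on every measure for a firm call. The oxygen end is a separate matter: C4-O2 has made 34% of its change in bond order at the transition state, and N7-C9 is further along than C4-O2 at the transition state. The bond inside the acid group shows a bond order of 1.13 for C9-O2 at the transition state.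

Which side does the saddle point look like? According to the calculation, on average the three forming and breaking bonds stand at 60% of their change in bond order, and the saddle point is late.

How high is the barrier? A word on the convention comes before the energies: barriers are counted from the reactant as the data set optimised it on its own; unless something else is named they are given in electronic energy, in the gas phase, at B3LYP-D3/TZVP. The energies are the RGD1 data set's own, at B3LYP-D3/TZVP; the set assigned the saddle point to this reaction with a trained classifier and reports no path followed from it at a DFT level; bond orders and charges are ours, at B3LYP-D3(BJ)/def2-SVP on the data set's geometries. The calculation gives a barrier in electronic energy at B3LYP-D3/TZVP in the gas phase (above the reactant as the data set optimised it on its own) that comes to 78.7 kcal/mol. On the height: the blind forecast of 58.0 kcal/mol for the barrier in electronic energy at B3LYP-D3/TZVP in the gas phase (above the reactant as the data set optimised it on its own) lies 20.7 kcal/mol under the calculated value.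

How do the two sides compare? The calculation gives a reaction energy of 18.3 kcal/mol in electronic energy at B3LYP-D3/TZVP in the gas phase (between the molecules of the two sides, each as the data set optimised it on its own). For the way back it gives a 60.4 kcal/mol reverse barrier in electronic energy at B3LYP-D3/TZVP in the gas phase (above the product as the data set optimised it on its own).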